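The reaction in question is `CCC[c:9]1cc[c:1]([O:5][CH2:10][CH:13]=[CH2:6])[cH:4][cH:12]1>>CCC[C:9]1=[CH:12][C@H:4]([CH2:6][CH:13]=[CH2:10])[C:1](=[O:5])C=C1`. In the ether `CCC[c:9]1cc[c:1]([O:5][CH2:10][CH:13]=[CH2:6])[cH:4][cH:12]1`, O5 stands on the ring carbon C1 and carries an allyl group: the methylene carbon C10, the central carbon C13 and the terminal methylene carbon C6, with the double bond between C13 and C6. C4 is a ring carbon next to C1 and carries one hydrogen, while C6 carries two. The propyl group stands on C9, across the six-membered ring from C1, and C12 lies between C9 and C4.

As drawn, one carbon-carbon bond forms and one carbon-oxygen bond breaks: C4-C6 forms and O5-C10 breaks. In the same step C1-O5 rises to a double bond, C10-C13 rises to a double bond, and C13-C6 drops to a single bond. Within the carbon ring, C4-C1 and C4-C12 drop to single bonds and C12-C9 rises to a double bond. C4 ends up bearing its hydrogen and the allyl group, and C1 ends up as a ketone carbon.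

These changes are the same on both paths, which go by the names boat and chair. The boat path leads to `[CH2:10]=[CH:13][CH2:6][C@H:4]1[CH:12]=[C:9](CCC)C=C[C:1]1=[O:5]` and the chair path to `[CH2:10]=[CH:13][CH2:6][C@@H:4]1[CH:12]=[C:9](CCC)[CH:3]=[CH:11][C:1]1=[O:5]`, two drawings that are mirror images. The configuration drawn at C4 is arbitrary, as each path gives both enantiomers. The atoms O5, C1, C4, C6, C13 and C10 form the ring of six in which the bonds form and break. At the saddle point they lie roughly as in the boat form of cyclohexane on one path and roughly as in the chair form on the other.

The forecaster reasoned that the propyl group on C9 would act on both paths almost equally. It reasoned that neither path would carry a substituent to favour it, and that the difference should come down to eclipsing and orbital effects. The forecaster expected that the chair would keep the allyl hydrogens staggered against the hydrogens on C4 and C12. The boat should place the allyl unit more directly over the ring, with eclipsing between the hydrogen on C13 and the ring. The forecaster expected that the chair path would have the lower barrier, and it guessed a figure for the gap between the two.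

Unless something else is named, an energy here is an electronic energy at ωB97M-V/def2-TZVP on geometries from B3LYP-D3(BJ)/def2-SVP in the gas phase and a barrier is counted from the reactant at its lowest located minimum. Now the two barriers. The blind forecast that the chair path would have the lower barrier holds: the barrier in electronic energy above the reactant at its lowest located minimum at ωB97M-V/def2-TZVP//B3LYP-D3(BJ)/def2-SVP in the gas phase on the boat path, 45.1 kcal/mol, is higher than that on the chair path, 39.7 kcal/mol. The blind forecast of 4.0 kcal/mol for the gap by which the chair path would lie below the other, both barriers taken in electronic energy above the reactant at its lowest located minimum at ωB97M-V/def2-TZVP//B3LYP-D3(BJ)/def2-SVP in the gas phase, came out 1.4 kcal/mol too small, which counts as a hit. In the calculation, the chair path is favoured over the boat path, of the paths computed: the barrier in electronic energy above the reactant at its lowest located minimum at ωB97M-V/def2-TZVP//B3LYP-D3(BJ)/def2-SVP in the gas phase of the chair path lies 5.4 kcal/mol below that of the boat path. The energies from the geometry calculations themselves can be placed beside these: the barrier in electronic energy above the reactant at its lowest located minimum at B3LYP-D3(BJ)/def2-SVP in the gas phase on the chair path, 33.7 kcal/mol, is lower than that on the boat path, 37.8 kcal/mol. For the whole step, the reaction energy in electronic energy between the reactant and the product, each at its lowest located minimum at ωB97M-V/def2-TZVP//B3LYP-D3(BJ)/def2-SVP in the gas phase on the boat path, 7.7 kcal/mol, and that on the chair path, 7.7 kcal/mol, are about the same.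

What sets the two saddle points apart? The lengths of the two bonds that are drawn as changing come in here. At the forming bond, C4-C6 at the chair transition state, 2.21 Å, is shorter than that bond at the boat transition state, 2.28 Å. At the breaking bond, O5-C10 at the boat transition state, 2.22 Å, is longer than that bond at the chair transition state, 2.13 Å.

A second measure of each saddle point is the bond order. By bond order is meant the Wiberg bond order in the IAO basis, at B3LYP-D3(BJ)/def2-SVP. On the boat path, C4-C6 has made 36% of its change in bond order at the boat transition state, and O5-C10 has made 74% of its change in bond order. On the chair path, C4-C6 has made 39% of its change in bond order at the chair transition state, and O5-C10 has made 69% of its change in bond order. At the boat transition state, O5-C10 is further along than C4-C6, and at the chair transition state, O5-C10 is further along than C4-C6. Across the two paths, the share of its change in bond order that C4-C6 has made at the boat transition state, 36%, and that at the chair transition state, 39%, are about the same. As for the place on the path, the transition state is central in both paths.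

Does the barrier go along with the O5-C10 distance at the transition state here?

In this pair the lower barrier in electronic energy above the reactant at its lowest located minimum at ωB97M-V/def2-TZVP//B3LYP-D3(BJ)/def2-SVP in the gas phase goes with the shorter O5-C10 distance at the transition state.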